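`COC(OC)[CH2:7][C:6](=O)[CH:2]=[N+:8]=[N-:4]`

Take the bonds to be made and broken, C7-C2, C7-C6 and C2-N8, and find them in this reaction: `COC(OC)[CH2:7][C:6](=O)[CH:2]=[N+:8]=[N-:4]>>COC(OC)[CH2:7][CH:2]=[C:6]=O.[N:8]#[N:4]`. The step drawn here, read from left to right, is a Wolff rearrangement. What stands on the left? You have one molecule, a diazo ketone. C6 carries the carbonyl oxygen, C2 and C7. C2 carries one hydrogen and the diazo group, in which N8 bears the positive formal charge and N4 the negative one. C7 is a methylene, and its other neighbour is the carbon with the two methoxy groups. And on the right? You have two molecules: a ketene and dinitrogen, and neither carries a formal charge. Which bond is new? C7-C2 forms, and C2 now carries C7, its hydrogen and C6. Which bonds are gone? C7-C6 breaks, which leaves C6 with C2 and the oxygen as its only neighbours. C2-N8 breaks as well, and N8 and N4 stand apart as a molecule of their own. What happens between the atoms that remain bonded? C6-C2 rises to a double bond, and N8-N4, drawn double on the left, is drawn triple on the right. The energies are electronic, in the gas phase; by reaction energy is meant the difference between the separate, relaxed molecules of the two sides; one set of geometries, optimised at B3LYP-D3(BJ)/def2-SVP, serves both levels. From B3LYP-D3(BJ)/def2-SVP to B3LYP-D3(BJ)/def2-TZVP this step's reaction energy goes from -21.6 kcal/mol to -28.1 kcal/mol: the reaction energy shifts by -6.5 kcal/mol. Within the class, over 110 counted steps, shifts run from -6.4 kcal/mol to -5.3 kcal/mol in eight cases of ten, with a median of -5.9 kcal/mol; this step is among those counted and lies under that span. On a further step of the class, take 5.9 kcal/mol off the value at B3LYP-D3(BJ)/def2-SVP, and the result estimates its reaction energy at B3LYP-D3(BJ)/def2-TZVP; the margin is 0.6 kcal/mol (how far the span above reaches from its median); the margin is on the shift between the two levels alone, not on how accurate either level is. For this step the rule yields -21.6 kcal/mol less 5.9 kcal/mol, that is -27.5 kcal/mol, against -28.1 kcal/mol at B3LYP-D3(BJ)/def2-TZVP; the difference, 0.6 kcal/mol, is inside the margin; since the margin is the span's longer side, a step beyond the end nearer the median can still lie inside it.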